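`C/C(Br)=[C:3]1\[CH2:5][C:4](=O)[O:9]1`

On C3 of the reactant sits an exocyclic double bond to a carbon that holds a methyl group and a bromine atom. Next to C3 stand the methylene carbon C5 and the ring oxygen O9. Both of these are joined to C4, the carbonyl carbon. The reactant `C/C(Br)=C1\CC(=O)O1` is a lactone with a ring of four atoms.

The reaction as drawn is `C/C(Br)=[C:3]1\[CH2:5][C:4](=O)[O:9]1>>CC(Br)=[C:3]=[O:9].O=[C:4]=[CH2:5]`. As drawn, from left to right, this step is a [2+2] cycloreversion of a 4-alkylidene beta-lactone to two ketenes. In it C5-C3 breaks and C4-O9 breaks. C5-C4 rises to a double bond, and O9-C3 rises to a double bond. C3 and O9 leave in the ketene `CC(Br)=C=O`, which carries the methyl group and the bromine atom. C4 and C5 leave in the ketene `C=C=O`.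

What should these structures do? The forecaster reasoned that C4-O9, an acyl bond in a ring, would stretch at small cost. It reasoned that O9 could begin to conjugate with C3 as this bond stretched. The forecaster thought that C5-C3 would be the stronger bond. It expected C5-C3 to let go only once C4-O9 had largely opened. The forecaster concluded that C4-O9 would change first and that C5-C3 would follow. The forecaster pictured a path that would run in two stages. The forecaster argued that splitting one ring into two ketenes would cost energy. It reasoned that a fragmentation of that kind would have a late transition state. The forecaster guessed a single figure for the barrier from the structures alone.

Now the path itself. What follows is electronic energy at B3LYP-D3(BJ)/def2-SVP in the gas phase wherever nothing else is named, with each barrier counted from the minimum at the reactant end of the path. Further, by bond order is meant the Wiberg bond order in the IAO basis, by charge the IAO charge.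

The bonds to look at are C4-O9 and C5-C3. 50% into the stretch of the path in which the bonds change, the electronic energy at B3LYP-D3(BJ)/def2-SVP in the gas phase stands at 48.8 kcal/mol above the minimum at the reactant end of the path; C5-C3 is 1.60 Å long (bond order 0.79), C4-O9 is 2.35 Å long (0.19).

Do C4-O9 and C5-C3 change together or one after the other? The blind forecast that C4-O9 would change before C5-C3 along the path holds: along the path C4-O9 changes before C5-C3. In the calculation, C4-O9 is half changed at 29% of the stretch of the path in which the bonds change, and C5-C3 is half changed at 69% of that stretch.

In how many stages does the path run? The blind forecast that the path would run in two stages does not hold: the path runs in one stage.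

Where does the transition state lie? The transition state lies at 55% of the stretch of the path in which the bonds change. The blind forecast that the transition state would be late does not hold: judged by how far the bond changes have come at the transition state, 56% on average (under 40% early, over 60% late), the transition state is central; the per cent of the stretch says where it lies on the way, which is another measure.

How high is the transition state? In the calculation the climb comes out as a barrier of 51.4 kcal/mol in electronic energy above the minimum at the reactant end of the path at ωB97M-V/def2-TZVP//B3LYP-D3(BJ)/def2-SVP in the gas phase. Beside it stands a barrier of 49.2 kcal/mol in electronic energy above the minimum at the reactant end of the path at B3LYP-D3(BJ)/def2-SVP in the gas phase. The blind forecast of 34.0 kcal/mol for the barrier in electronic energy above the minimum at the reactant end of the path at B3LYP-D3(BJ)/def2-SVP in the gas phase was 15.2 kcal/mol too low.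

The bond to watch now is C5-C3, with C4-O9 beside it. 76% into the stretch of the path in which the bonds change, the electronic energy at B3LYP-D3(BJ)/def2-SVP in the gas phase stands at 46.0 kcal/mol above the minimum at the reactant end of the path; C5-C3 is 1.98 Å long (bond order 0.35), C4-O9 is 2.75 Å long (0.06).

The point at 76% of that stretch is not the path's end: its energy stands 18.6 kcal/mol above the minimum at the product end of the path. The calculation gives a reaction energy of 27.4 kcal/mol in electronic energy between the minima at the two ends of the path at B3LYP-D3(BJ)/def2-SVP in the gas phase.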